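Before any number is believed, what has to happen to the atoms? In `[H]/N=[CH:8]/[CH:6](C)[C:5](=[O:2])[NH2:4]` the bond N4-C8 forms, while C6-C8 breaks and C5-N4 breaks. The amino group thus leaves the carbonyl carbon C5 and arrives on the imine carbon C8, and C8 in turn is cut off from C6. What remains of the carbon chain is `C[CH:6]=[C:5]=[O:2]`, in which C6-C5 rises to a double bond; the other fragment is `[H]/N=[CH:8]/[NH2:4]`. The whole change reads `[H]/N=[CH:8]/[CH:6](C)[C:5](=[O:2])[NH2:4]>>C[CH:6]=[C:5]=[O:2].[H]/N=[CH:8]/[NH2:4]`.

What does the saddle point look like? Four of the five labelled atoms form a ring there, and one bond that changes only in its computed order, being drawn double on both sides, lies outside that ring. The drawn structures place O2 on C5 only, so O2 is the atom that stays outside.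

Now the questions that a sceptic has to put. How high is the barrier for this exchange? How does the energy of the two fragments stand against that of the starting amide? And how does each number depend on the level chosen for the energy? A convention is needed before any answer: what follows is electronic energy at B3LYP-D3(BJ)/def2-SVP in the gas phase wherever nothing else is named, with each barrier counted from the minimum at the reactant end of the path.

At the level where the geometries were found, the step has a barrier in electronic energy above the minimum at the reactant end of the path at B3LYP-D3(BJ)/def2-SVP in the gas phase that comes to 78.5 kcal/mol. The two ends of the path are separated by a 33.0 kcal/mol reaction energy in electronic energy between the minima at the two ends of the path at B3LYP-D3(BJ)/def2-SVP in the gas phase.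

What does the dispersion term contribute to this barrier? With the term left out, the calculation gives a barrier in electronic energy above the minimum at the reactant end of the path at B3LYP/def2-SVP//B3LYP-D3(BJ)/def2-SVP in the gas phase that comes to 78.9 kcal/mol. In the comparison of the two, at B3LYP-D3(BJ)/def2-SVP, in electronic energy, the D3(BJ) dispersion term moves the barrier, counted from the minimum at the reactant end of the path, by 0.4 kcal/mol, which counts as about the same. The same single points yield a 31.7 kcal/mol reaction energy in electronic energy between the minima at the two ends of the path at B3LYP/def2-SVP//B3LYP-D3(BJ)/def2-SVP in the gas phase.

What comes of a change of level on the same geometries? The next single points show a barrier in electronic energy above the minimum at the reactant end of the path at M06-2X/def2-TZVP//B3LYP-D3(BJ)/def2-SVP in the gas phase that comes to 76.7 kcal/mol. Set against the geometry's own level, in electronic energy in the gas phase, the change from B3LYP-D3(BJ)/def2-SVP to M06-2X/def2-TZVP//B3LYP-D3(BJ)/def2-SVP lowers the barrier, counted from the minimum at the reactant end of the path, by 1.8 kcal/mol. For the fragments this level returns a 30.2 kcal/mol reaction energy in electronic energy between the minima at the two ends of the path at M06-2X/def2-TZVP//B3LYP-D3(BJ)/def2-SVP in the gas phase.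

One level is still to be asked. Its single points put down a barrier in electronic energy above the minimum at the reactant end of the path at ωB97M-V/def2-TZVP//B3LYP-D3(BJ)/def2-SVP in the gas phase that comes to 77.5 kcal/mol, and beside it stands a 31.7 kcal/mol reaction energy in electronic energy between the minima at the two ends of the path at ωB97M-V/def2-TZVP//B3LYP-D3(BJ)/def2-SVP in the gas phase. As for the shift, in electronic energy in the gas phase, the change from B3LYP-D3(BJ)/def2-SVP to ωB97M-V/def2-TZVP//B3LYP-D3(BJ)/def2-SVP lowers the barrier, counted from the minimum at the reactant end of the path, by 1.1 kcal/mol.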